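`CC[C:9]#[N+:8][N-:4]C.COB(OC)[C:5]#[CH:7]>>CC[c:9]1[n:8][n:4](C)[cH:7][c:5]1B(OC)OC`

`CC[C:9]#[N+:8][N-:4]C.O=[N+]([O-])c1ccc([C:5]#[CH:7])cc1>>CC[c:9]1[n:8][n:4](C)[cH:7][c:5]1-c1ccc([N+](=O)[O-])cc1`

One class holds both reactions shown: taken from left to right as drawn, either one is a 1,3-dipolar cycloaddition of a nitrile imine to an alkyne.

Both reactions start from the same nitrile imine: an ethyl group on C9, C9 triple-bonded to N8, N8 bonded to N4, and a methyl group on N4, with a formal plus charge on N8 and a formal minus charge on N4. The partner in each is a terminal alkyne, C5 triple-bonded to C7, with a hydrogen on C7. C5 carries the one group that changes from member to member. In the dimethoxyboryl member it is a boron atom bearing two methoxy groups, with the boron bonded directly to C5. In the 4-nitrophenyl member it is a benzene ring bonded to C5 through one ring carbon, with a nitro group at the opposite ring position, so the benzene ring separates the nitro group from C5. The right-hand side of each reaction is one molecule, built around a new ring of five atoms: C9, N8, N4, C7 and C5. Two bonds form, the same two in both members: C9-C5 and N4-C7. Between C9 and N8, and between C5 and C7, the left-hand side has a triple bond; the right-hand side has a double bond in the ring as drawn. The formal charges on N8 and N4 are gone. The changed group stands on C5 on both sides, directly on an atom whose bonds change, and on the right-hand side C5 is a ring carbon between C9 and C7.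

Right-hand side less left-hand side, taken between the separate, relaxed molecules of the two sides: that is either member's reaction energy; only the kind of energy changes; level and medium stay B3LYP-D3(BJ)/def2-SVP and the gas phase; two reaction energies within 1.0 kcal/mol of each other are too close to call; otherwise the more negative one is named as the lower; the four numbers rest on the structures optimised at B3LYP-D3(BJ)/def2-SVP, on which the harmonic frequencies are computed at the same level; free energy is meant at 298.15 K, with each molecule as an ideal gas at 1 atm; both reactions join two molecules into one; the entropy lost with the free motion of two molecules enters only the free energy, with a plus sign.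

In electronic energy, -109.4 kcal/mol is computed as the reaction energy of the dimethoxyboryl member, -112.2 kcal/mol as that of the 4-nitrophenyl member; the 4-nitrophenyl member's reaction energy is the lower of the two, by 2.8 kcal/mol.

The dimethoxyboryl member's reaction energy in free energy amounts to -88.1 kcal/mol, the 4-nitrophenyl member's to -92.2 kcal/mol; the two differ by 4.1 kcal/mol, with the 4-nitrophenyl member the lower.

Subtracting the dimethoxyboryl member's reaction energy from the 4-nitrophenyl member's gives the energy of a formal exchange: the 4-nitrophenyl member's reaction forwards, the dimethoxyboryl member's backwards.

The shifts from electronic energy to free energy are +21.3 kcal/mol (the dimethoxyboryl member) and +20.0 kcal/mol (the 4-nitrophenyl member); the difference reads -2.8 kcal/mol in electronic energy and -4.1 kcal/mol in free energy and so changes by 1.3 kcal/mol.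

From 136 reactions of this class 114 pairs were formed and counted: by size, reaction energies shift by 19.5 kcal/mol in the median and differences change by 0.4 kcal/mol; eight in ten differences change by no more than 1.0 kcal/mol; ranking is possible in electronic energy for 87 pairs: in free energy the ranking comes out the same in 83, opposite in 1, too close to call in 3; this pair is part of that count.

On a further pair from this class, the difference in electronic energy is kept as the estimate in free energy, with 1.0 kcal/mol either way covering eight cases out of ten; the lower member stays the lower in 83 of 87 pairs that can be ranked; one reaction energy alone shifts by 19.5 kcal/mol in the median, at least double the 0.4 kcal/mol of a difference; whether the harmonic treatment is right in itself, these counts do not say.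

Carried over unchanged, this pair's difference would be off by 1.3 kcal/mol, outside the 1.0 kcal/mol allowed; in electronic energy as in free energy, the lower reaction energy belongs to the 4-nitrophenyl member.

How often such an estimate holds was counted on some computed cases of the class; for further cases it may hold less often.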